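`CCC(=O)c1cccc[c:7]1[O:1][C:6](SC)=[S:3]`

A: Start at the aryl carbon C7. It carries O1, and the ring carbon next to it bears a propanoyl group. O1 links C7 to C6, and C6 carries S3 as a double-bonded sulfur, along with a methylsulfanyl group.

B: Draw the whole change.

A: `CCC(=O)c1cccc[c:7]1[O:1][C:6](SC)=[S:3]>>CCC(=O)c1cccc[c:7]1[S:3][C:6](SC)=[O:1]`

B: What has moved?

A: The step drawn here, read from left to right, is a 1,3 shift of an aryl group from oxygen to sulfur in O-aryl thiono compounds.

B: Which bonds does that touch?

A: C7-S3 forms and C7-O1 breaks. O1-C6 rises to a double bond, and C6-S3 drops to a single bond. The methylsulfanyl group stays on C6, and the propanoyl group stays on the ring.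

B: Then the questions are plain enough. How high is the saddle point between these two structures? Does the number change with the starting point of the count, with the level, with the medium? And where does the step end up?

A: Take the height. What follows is electronic energy at ωB97M-V/def2-TZVP on geometries from B3LYP-D3(BJ)/def2-SVP in the gas phase, with each barrier counted from the reactant at its lowest located minimum, wherever nothing else is named. The step carries a 41.2 kcal/mol barrier at ωB97M-V/def2-TZVP//B3LYP-D3(BJ)/def2-SVP in the gas phase, in electronic energy, above the reactant at its lowest located minimum.

B: The drawing has one molecule. What other starting point is there for the count?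

A: The path itself ends in a minimum on the reactant side, and that is a starting point of its own. With it the step carries a 40.1 kcal/mol barrier at ωB97M-V/def2-TZVP//B3LYP-D3(BJ)/def2-SVP in the gas phase, in electronic energy, above the minimum at the reactant end of the path.

B: Now keep the geometries and change the level. What comes out?

A: Keeping the structures of the saddle point and of the minima on both sides as B3LYP-D3(BJ)/def2-SVP gave them, the barrier in electronic energy above the reactant at its lowest located minimum in the gas phase is 40.6 kcal/mol at B3LYP-D3(BJ)/def2-SVP, 37.9 kcal/mol at B3LYP-D3(BJ)/def2-TZVP, 44.7 kcal/mol at M06-2X/6-31G(d), 40.9 kcal/mol at PBE0-D3(BJ)/def2-SVP and 41.2 kcal/mol at ωB97M-V/def2-TZVP.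

B: And each one against the level that made the geometries?

A: Take them in turn. With B3LYP-D3(BJ)/def2-SVP as the reference, B3LYP-D3(BJ)/def2-TZVP//B3LYP-D3(BJ)/def2-SVP gives a barrier, counted from the reactant at its lowest located minimum, that is 2.7 kcal/mol lower, in electronic energy in the gas phase. Next, with B3LYP-D3(BJ)/def2-SVP as the reference, M06-2X/6-31G(d)//B3LYP-D3(BJ)/def2-SVP gives a barrier, counted from the reactant at its lowest located minimum, that is 4.1 kcal/mol higher, in electronic energy in the gas phase. Then, with B3LYP-D3(BJ)/def2-SVP as the reference, PBE0-D3(BJ)/def2-SVP//B3LYP-D3(BJ)/def2-SVP moves the barrier, counted from the reactant at its lowest located minimum, by no more than 0.3 kcal/mol, in electronic energy in the gas phase: the two values count as about the same.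

B: Last, the surrounding medium. What do the continuum models do to the barrier?

A: There are two solvents, with two models each. At B3LYP-D3(BJ)/def2-SVP, in electronic energy, a conductor-like polarizable continuum model of acetonitrile in place of the gas phase moves the barrier, counted from the reactant at its lowest located minimum, by 0.1 kcal/mol: the two values count as about the same. Beside it, at B3LYP-D3(BJ)/def2-SVP, in electronic energy, the SMD (solvation model based on density) continuum model of acetonitrile in place of the gas phase moves the barrier, counted from the reactant at its lowest located minimum, by 0.4 kcal/mol: the two values count as about the same. Then comes the same pair of models for the other solvent. At B3LYP-D3(BJ)/def2-SVP, in electronic energy, a conductor-like polarizable continuum model of toluene in place of the gas phase moves the barrier, counted from the reactant at its lowest located minimum, by 0.0 kcal/mol: the two values count as about the same. Beside it, at B3LYP-D3(BJ)/def2-SVP, in electronic energy, the SMD (solvation model based on density) continuum model of toluene in place of the gas phase moves the barrier, counted from the reactant at its lowest located minimum, by 0.1 kcal/mol: the two values count as about the same.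

B: Where does the step lead?

A: The step has a reaction energy of -8.6 kcal/mol at B3LYP-D3(BJ)/def2-SVP in the gas phase, in electronic energy, between the minima at the two ends of the path. It also has a reaction energy of -11.0 kcal/mol at ωB97M-V/def2-TZVP//B3LYP-D3(BJ)/def2-SVP in the gas phase, in electronic energy, between the minima at the two ends of the path.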